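`Cl/[CH:9]=[CH:1]/[CH:7]=[O:8].CO[C:6]1=[CH:4]CCCC1`

The ring in which the bonds change holds six atoms at the saddle point, C9, C1, C7, O8, C6 and C4, and the reaction as drawn is `Cl/[CH:9]=[CH:1]/[CH:7]=[O:8].CO[C:6]1=[CH:4]CCCC1>>CO[C@@:6]12CCCC[C@@H:4]1[C@H:9](Cl)[CH:1]=[CH:7][O:8]2`. Reading it as a synthetic chemist, I start on the left. The aldehyde `[O:8]=[CH:7]/[CH:1]=[CH:9]/Cl` carries chlorine on C9, and the ring alkene `CO[C:6]1=[CH:4]CCCC1` carries a methoxy group on C6. Two new bonds have to form, C9-C4 and O8-C6. C9-C1 drops to a single bond, C7-O8 drops to a single bond, and C4-C6 drops to a single bond, while C1-C7 rises to a double bond. In the product, C6 holds both the methoxy group and O8, chlorine stays on C9, and the carbocycle of the alkene stays on as a second ring.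

As drawn, from left to right, this step is a hetero-Diels-Alder reaction of a heterodiene with an alkene. The ring that holds the reacting double bond sits under the diene's two inner atoms, and the group on that ring's reacting carbon points away from them.

The saddle point and the minima on both sides were optimised at B3LYP-D3(BJ)/def2-SVP in the gas phase, and every other level here is a single point on those geometries. Before planning around a number, I want plain answers. How high is the barrier on these structures? What is the reaction energy? How far do those two numbers differ from one level to the next?

Energies are given in electronic energy at B3LYP-D3(BJ)/def2-SVP in the gas phase and a barrier is counted from the separated molecules, unless something else is named. For the optimisation level itself, the calculation gives a barrier that comes to 11.5 kcal/mol above the separated molecules, in electronic energy at B3LYP-D3(BJ)/def2-SVP in the gas phase. Taken from start to finish, the step has a -32.1 kcal/mol reaction energy between the separate, relaxed molecules of the two sides, in electronic energy at B3LYP-D3(BJ)/def2-SVP in the gas phase.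

Now the single points, one basis set after another. The next entry is a barrier that comes to 12.1 kcal/mol above the separated molecules, in electronic energy at B3LYP-D3(BJ)/6-31G(d)//B3LYP-D3(BJ)/def2-SVP in the gas phase. Beside it stands a -31.4 kcal/mol reaction energy between the separate, relaxed molecules of the two sides, in electronic energy at B3LYP-D3(BJ)/6-31G(d)//B3LYP-D3(BJ)/def2-SVP in the gas phase. Set against the optimisation level, from B3LYP-D3(BJ)/def2-SVP to B3LYP-D3(BJ)/6-31G(d)//B3LYP-D3(BJ)/def2-SVP the barrier, counted from the separated molecules, moves by 0.6 kcal/mol: the two values count as about the same; both barriers are in electronic energy in the gas phase.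

Another basis set brings a barrier that comes to 17.1 kcal/mol above the separated molecules, in electronic energy at B3LYP-D3(BJ)/def2-TZVP//B3LYP-D3(BJ)/def2-SVP in the gas phase. For the whole step, the calculation finds a -23.6 kcal/mol reaction energy between the separate, relaxed molecules of the two sides, in electronic energy at B3LYP-D3(BJ)/def2-TZVP//B3LYP-D3(BJ)/def2-SVP in the gas phase. Against the same starting level, from B3LYP-D3(BJ)/def2-SVP to B3LYP-D3(BJ)/def2-TZVP//B3LYP-D3(BJ)/def2-SVP the barrier, counted from the separated molecules, rises by 5.6 kcal/mol; both barriers are in electronic energy in the gas phase.

One functional remains to be read on these structures. It gives a barrier that comes to 18.9 kcal/mol above the separated molecules, in electronic energy at ωB97M-V/def2-TZVP//B3LYP-D3(BJ)/def2-SVP in the gas phase. Its figure for the whole step is a -33.3 kcal/mol reaction energy between the separate, relaxed molecules of the two sides, in electronic energy at ωB97M-V/def2-TZVP//B3LYP-D3(BJ)/def2-SVP in the gas phase. Finally, from B3LYP-D3(BJ)/def2-SVP to ωB97M-V/def2-TZVP//B3LYP-D3(BJ)/def2-SVP the barrier, counted from the separated molecules, rises by 7.4 kcal/mol; both barriers are in electronic energy in the gas phase.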